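What can be read off the drawing before any energy is asked for? In `c1ccc([C:7]([S:1][CH2:3][CH:9]=[CH2:4])=[CH2:6])cc1` a phenyl ring sits on C7, and C7 also carries the methylene end C6 and the sulfur S1. S1 is tied through C3 to an allyl chain that runs over C9 to the methylene end C4. In the product `c1ccc([C:7](=[S:1])[CH2:6][CH2:4][CH:9]=[CH2:3])cc1` the phenyl ring is still on C7. C6-C4 forms and S1-C3 breaks. C7-S1 rises to a double bond, as does C3-C9. C6-C7 drops to a single bond, and so does C9-C4. At the transition state the reacting atoms form a ring of six atoms, a chair.

How high would one place the climb from the structures alone? The forecaster reasoned that the long, weak bond from sulfur to the allyl carbon and the polarizable sulfur should ease both the breaking and the making. It mistakenly thought that the phenyl ring on C7 could spread the developing charge, though charge on the ends of the S1-C7-C6 unit cannot spread into a group on its middle carbon, and on that premise it expected the ring to take the barrier down somewhat further. For the reaction energy, the forecaster argued that the new double bond to sulfur would be weak, so that the energy released should be muted. It expected conjugation of the phenyl ring with that double bond to keep the reaction downhill.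

Which number is meant by the barrier has to be fixed before one is quoted: barriers are counted from the reactant at its lowest located minimum; unless something else is named they are given in electronic energy, in the gas phase, at ωB97M-V/def2-TZVP//B3LYP-D3(BJ)/def2-SVP. For the saddle point the calculation finds a barrier of 25.8 kcal/mol in electronic energy above the reactant at its lowest located minimum at ωB97M-V/def2-TZVP//B3LYP-D3(BJ)/def2-SVP in the gas phase. On that height, the blind forecast of 24.0 kcal/mol for the barrier in electronic energy above the reactant at its lowest located minimum at ωB97M-V/def2-TZVP//B3LYP-D3(BJ)/def2-SVP in the gas phase came out 1.8 kcal/mol too low, which counts as a hit. Between the two ends lies a reaction energy of -2.5 kcal/mol in electronic energy between the separate, relaxed molecules of the two sides at ωB97M-V/def2-TZVP//B3LYP-D3(BJ)/def2-SVP in the gas phase. The blind forecast of -6.0 kcal/mol for the reaction energy in electronic energy between the separate, relaxed molecules of the two sides at ωB97M-V/def2-TZVP//B3LYP-D3(BJ)/def2-SVP in the gas phase came out 3.5 kcal/mol too low.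

What becomes of the same saddle point in another kind of energy? With the vibrations at rest, going from electronic energy to electronic energy with zero-point energy at B3LYP-D3(BJ)/def2-SVP in the gas phase moves the barrier, counted from the reactant at its lowest located minimum, by 0.0 kcal/mol, which counts as about the same. The enthalpy of activation is the difference in heat content between saddle point and reactant, that is, the electronic energy with zero-point and thermal terms added. Quoted that way, the step has a barrier of 25.1 kcal/mol in enthalpy above the reactant at its lowest located minimum at ωB97M-V/def2-TZVP//B3LYP-D3(BJ)/def2-SVP in the gas phase. The next kind is the free energy, where the step shows a barrier of 26.8 kcal/mol in free energy (harmonic, 1 atm) above the reactant at its lowest located minimum at ωB97M-V/def2-TZVP//B3LYP-D3(BJ)/def2-SVP in the gas phase. How are the low modes handled? With the other treatment the result is a barrier of 26.5 kcal/mol in free energy (low modes after Grimme, 1 atm) above the reactant at its lowest located minimum at ωB97M-V/def2-TZVP//B3LYP-D3(BJ)/def2-SVP in the gas phase. What of the standard state? There the answer is a barrier of 26.8 kcal/mol in free energy (harmonic, 1 M) above the reactant at its lowest located minimum at ωB97M-V/def2-TZVP//B3LYP-D3(BJ)/def2-SVP in the gas phase.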